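The question is this: how far along its path does the saddle point of this step lie, and where does that place the step among others of its class?

In the nitrile sulfide `CC(C)C[C:2]#[N+:7][S-:9]`, C2 carries an isobutyl group, attached through its methylene carbon; the chain branches at the next carbon, which holds two methyl groups. C2 is triple-bonded to N7, which bears the formal positive charge. N7 is bonded to S9, which bears the formal negative charge and has no other neighbour. In the alkene `CS[CH:4]=[CH2:8]`, C4 carries one hydrogen and a methylthio group, with the sulfur of that group bonded directly to C4. C8, at the other end of the double bond, is a methylene end that holds two hydrogens. Neither molecule contains a ring.

The whole step as drawn is `CC(C)C[C:2]#[N+:7][S-:9].CS[CH:4]=[CH2:8]>>CS[C@H:4]1[C:2](CC(C)C)=[N:7][S:9][CH2:8]1`.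

The step drawn here, read from left to right, is a 1,3-dipolar cycloaddition of a nitrile sulfide to an alkene.

Two bonds form. C2-C4 is a new bond between the carbon bearing the isobutyl group and the carbon bearing the methylthio group. S9-C8 is a new bond between the negatively charged sulfur and the methylene end of the alkene. C2-N7 drops from the triple bond drawn in the reactant to a double bond, and C4-C8 drops to a single bond.

The product is `CS[C@@H:4]1[CH2:8][S:9][N:7]=[C:2]1CC(C)C`, and its formal charges are gone. It contains a five-membered ring of three carbons, one nitrogen and one sulfur. Going round that ring from C2, one meets N7, S9, C8 and C4, and then C2 again. C2 keeps its isobutyl group and is now doubly bonded to N7. S9 is bonded to N7 and C8. C8 is a methylene group between S9 and C4. C4 holds the methylthio group and its hydrogen, and it is a stereocentre, drawn with one configuration. The isobutyl group and the methylthio group stand on neighbouring ring atoms, C2 and C4.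

At B3LYP-D3(BJ)/def2-SVP in the gas phase: electronic energies, counted from the complex of the two partners; a bond's progress is the share made of its change in Wiberg bond order between the path's two ends. This step's barrier is 14.7 kcal/mol and its reaction energy -33.6 kcal/mol. The saddle point has C2-C4 at 2.21 Å (bond order 0.30) and S9-C8 at 2.67 Å (bond order 0.30). On the mean the two forming bonds have come 31% of their way at the saddle point; the 410 steps of its class computed alike show a median of 27%, eight of ten between 22% and 32%: this step lies at the upper edge of that span, within a point of its end. These steps split at their median reaction energy, -33.6 kcal/mol: the more downhill half has its saddle points at a median of 26%, the other half at 29%: in this class the bonds have come less far at the saddle points of the more downhill steps; this step is of the more downhill half. Beside two other classes computed alike, from the most downhill on, each with its median reaction energy and the median of how far the bonds have come at its saddle points: this step's class, 410 steps: -33.6 kcal/mol, 27%; a transfer of two hydrogens from an amine borane to a carbonyl group, 97 steps: -15.3 kcal/mol, 38%; an electrocyclic ring opening of a cyclobutenone to a vinylketene, 632 steps: -1.5 kcal/mol, 59%. Eight of ten or more of the steps of this step's class keep within 5 points of its median; allow for as much on a next step of the class; less far the more downhill that next step is. On the same geometries the more reliable ωB97M-V/def2-TZVP gives this step a reaction energy of -41.3 kcal/mol. At ωB97M-V/def2-TZVP the median reaction energy for this step's class would be about -44 kcal/mol in place of -33.6 kcal/mol.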